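Start with what hangs on the ring of `COC(=O)[C:4]1=[C:10](c2ccccc2F)[O:2][C:7](=[O:6])[C:5]1=[O:1]`. The starting material has a five-membered ring. Its ring atoms are C4, C10, O2, C7 and C5. C4 carries the ester group and is double-bonded to C10. C10 carries a fluorophenyl group and is joined to the ring oxygen O2. C7 is a carbonyl carbon with its oxygen O6, C5 is a carbonyl carbon with its oxygen O1, and the two are neighbours. The step as drawn is `COC(=O)[C:4]1=[C:10](c2ccccc2F)[O:2][C:7](=[O:6])[C:5]1=[O:1]>>COC(=O)[C:4]([C:10](c1ccccc1F)=[O:2])=[C:5]=[O:1].[C-:7]#[O+:6]`. As drawn, from left to right, this step is a loss of carbon monoxide from a furan-2,3-dione to an alpha-oxoketene. Two bonds break, O2-C7 and C7-C5, and C7 leaves with O6 as `[C-]#[O+]`. The remaining ring atoms end up in `COC(=O)[C:4](=[C:5]=[O:1])[C:10](=[O:2])c1ccccc1F`, with O1, C5 and C4 in the ketene and O2 as the ketone oxygen on C10. As drawn, C4-C10 drops to a single bond, O2-C10 rises to a double bond, C5-C4 rises to a double bond and C7-O6 rises to a triple bond.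

From the structures alone, the forecaster reasoned that C7-C5 would be the weak link, a bond between two carbonyl carbons. It reasoned that this bond should stretch first and carry the path to the transition state. The forecaster thought O2-C7 would go only once the carbon-carbon bond had largely gone. That would give a path in two stages, with carbon-carbon cleavage up to and through the saddle and carbon-oxygen cleavage behind it. The saddle should sit around the middle of the path. The forecaster reasoned that the ester group and the aryl group would stabilise the emerging ketene and lower the barrier somewhat.

What follows is electronic energy at B3LYP-D3(BJ)/def2-SVP in the gas phase wherever nothing else is named, with each barrier counted from the minimum at the reactant end of the path. By bond order is meant the Wiberg bond order in the IAO basis, by charge the IAO charge.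

Where does the transition state lie? The transition state lies at 48% of the stretch of the path in which the bonds change. Take O2-C7 and C7-C5 at that point: 48% into the stretch of the path in which the bonds change, the electronic energy at B3LYP-D3(BJ)/def2-SVP in the gas phase stands at 28.2 kcal/mol above the minimum at the reactant end of the path; O2-C7 is 2.07 Å long (bond order 0.24), C7-C5 is 2.08 Å long (0.36). The climb to the transition state comes out as a barrier of 27.3 kcal/mol in electronic energy above the minimum at the reactant end of the path at ωB97M-V/def2-TZVP//B3LYP-D3(BJ)/def2-SVP in the gas phase. On the path itself the climb shows a barrier of 28.2 kcal/mol in electronic energy above the minimum at the reactant end of the path at B3LYP-D3(BJ)/def2-SVP in the gas phase. The blind forecast of 27.0 kcal/mol for the barrier in electronic energy above the minimum at the reactant end of the path at B3LYP-D3(BJ)/def2-SVP in the gas phase lies 1.2 kcal/mol under the calculated value and counts as a hit. On where the saddle lies, the blind forecast that the transition state would be central does not hold: the two breaking bonds have made 68% of their change in bond order at the transition state, on average: by that measure (under 40% early, over 60% late) it is late; where it lies on the way, in per cent of the stretch, is another measure.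

Do O2-C7 and C7-C5 change together or one after the other? O2-C7 is half changed at 25% of the stretch of the path in which the bonds change, and C7-C5 is half changed at 42% of that stretch. The blind forecast that C7-C5 would change before O2-C7 along the path does not hold: along the path O2-C7 changes before C7-C5. As for the shape of the path, the forecast that the path would run in two stages does not hold: the path has a single stage.

Look at O2-C7 and C7-C5 once again: 99% into the stretch of the path in which the bonds change, the electronic energy at B3LYP-D3(BJ)/def2-SVP in the gas phase stands at 22.4 kcal/mol above the minimum at the reactant end of the path; O2-C7 is 2.48 Å long (bond order 0.07), C7-C5 is 2.70 Å long (0.05). At 99% of that stretch the path is not yet at its end: the energy there lies 6.2 kcal/mol above the minimum at the product end of the path. The whole step has a reaction energy in electronic energy between the minima at the two ends of the path at B3LYP-D3(BJ)/def2-SVP in the gas phase that comes to 16.2 kcal/mol.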